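`C[C:6]([CH:7]=[CH2:9])=[CH2:2].CN(C)C(=O)[CH:1]=[CH2:3]`

Either C9-C3 and C2-C1 form, or C9-C1 and C2-C3 form. Nothing has to break outright. On both routes C9-C7 drops to a single bond, C6-C2 drops to a single bond, C3-C1 drops to a single bond and C7-C6 rises to a double bond.

The carbons come from two molecules. The diene `C[C:6]([CH:7]=[CH2:9])=[CH2:2]` has C2 and C9 as its two methylene ends and carries the methyl group on C6. The alkene `CN(C)C(=O)[CH:1]=[CH2:3]` carries the dimethylamide group on C1 and has C3 as its methylene end. The meta paths close the ring as `C[C:6]1=[CH:7][CH2:9][CH2:3][C@H:1](C(=O)N(C)C)[CH2:2]1` on the exo path and `C[C:6]1=[CH:7][CH2:9][CH2:3][C@@H:1](C(=O)N(C)C)[CH2:2]1` on the endo path. The para paths close it as `C[C:6]1=[CH:7][CH2:9][C@@H:1](C(=O)N(C)C)[CH2:3][CH2:2]1` on the exo path and `C[C:6]1=[CH:7][CH2:9][C@H:1](C(=O)N(C)C)[CH2:3][CH2:2]1` on the endo path. For meta and para alike, the exo and endo products are drawn as mirror images, but each path gives both enantiomers. Either way the drawn product holds a six-membered ring with its double bond at C7-C6.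

That makes four paths from the same two bottles. All four transition states have a ring of six reacting atoms, and in all four the amide carbonyl group is s-cis to the reacting double bond C3-C1. How far has each new bond come at each transition state? How high is each barrier? Do the two pairings, or the names endo and exo, separate the paths?

The charges are IAO charges and the bond orders are of Wiberg's kind, in the IAO basis, at B3LYP-D3(BJ)/def2-SVP.

On the meta paths the pair to watch is C9-C3 and C2-C1. The optimised exo meta structure has lengths of 2.09 Å for C9-C3 and 2.43 Å for C2-C1 at the transition state of the exo meta path. The endo meta path shows lengths of 2.08 Å for C9-C3 and 2.44 Å for C2-C1 at the transition state of the endo meta path.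

On the para paths the pair to watch is C9-C1 and C2-C3. The calculation has lengths of 2.47 Å for C9-C1 and 2.07 Å for C2-C3 at the transition state of the exo para path. The endo para path comes to lengths of 2.47 Å for C9-C1 and 2.08 Å for C2-C3 at the transition state of the endo para path.

How far has the reaction come at these four structures? The transition state is early in all four paths.

Now the heights: what follows is electronic energy at ωB97M-V/def2-TZVP on geometries from B3LYP-D3(BJ)/def2-SVP in the gas phase wherever nothing else is named, with each barrier counted from the separated molecules. The four transition states stand in rising order of the barrier in electronic energy above the separated molecules at ωB97M-V/def2-TZVP//B3LYP-D3(BJ)/def2-SVP in the gas phase: the endo para path, 16.4 kcal/mol, and the endo meta path, 16.6 kcal/mol, and the exo para path, 17.1 kcal/mol, and the exo meta path, 17.4 kcal/mol, about the same. The series has a range of 1.0 kcal/mol between the lowest and the highest value of the barrier in electronic energy above the separated molecules at ωB97M-V/def2-TZVP//B3LYP-D3(BJ)/def2-SVP in the gas phase in the series.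

For the two endo paths, the barrier in electronic energy above the separated molecules at ωB97M-V/def2-TZVP//B3LYP-D3(BJ)/def2-SVP in the gas phase of the endo meta path and that of the endo para path lie 0.2 kcal/mol apart, which counts as about the same. The endo para path and the endo meta path lie too close to name a winner. Comparing the two para paths, the barrier in electronic energy above the separated molecules at ωB97M-V/def2-TZVP//B3LYP-D3(BJ)/def2-SVP in the gas phase of the exo para path and that of the endo para path lie 0.7 kcal/mol apart, which counts as about the same.

Which new bond has come further on each path? On the para side, at the transition state of the endo para path, C9-C1 is less advanced than C2-C3, and C2-C3 is further along than C9-C1 at the transition state of the exo para path. On the meta side, at the transition state of the endo meta path, C9-C3 is further along than C2-C1. For the exo meta path the comparison stays with the lengths: C2-C1 at the transition state of the exo meta path, 2.43 Å, is longer than C9-C3, 2.09 Å.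

Next come the alkene carbons, C1 and C3, where the two pairings attach the diene ends the other way round. The endo meta path has -0.25 e on C3 at the transition state of the endo meta path and -0.20 e on C1. The endo para path has -0.21 e on C1 at the transition state of the endo para path and -0.24 e on C3.

How do the four products compare with the starting molecules? In rising order of the reaction energy in electronic energy between the separate, relaxed molecules of the two sides at ωB97M-V/def2-TZVP//B3LYP-D3(BJ)/def2-SVP in the gas phase: the endo meta path, -47.9 kcal/mol, and the exo meta path, -47.8 kcal/mol, and the endo para path, -47.7 kcal/mol, and the exo para path, -47.6 kcal/mol, about the same. Within each pairing, the gap between the mirror-image endo and exo products can only come from the conformers computed.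

The same four transition states can be read once more with the method that built them. The exo meta path has a 10.7 kcal/mol barrier in electronic energy above the separated molecules at B3LYP-D3(BJ)/def2-SVP in the gas phase on the exo meta path. The endo meta path has a 9.3 kcal/mol barrier in electronic energy above the separated molecules at B3LYP-D3(BJ)/def2-SVP in the gas phase on the endo meta path. The exo para path shows a 10.2 kcal/mol barrier in electronic energy above the separated molecules at B3LYP-D3(BJ)/def2-SVP in the gas phase on the exo para path. The endo para path comes to a 9.1 kcal/mol barrier in electronic energy above the separated molecules at B3LYP-D3(BJ)/def2-SVP in the gas phase on the endo para path.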